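How high is the barrier for this ring to lose its nitrogen, and how far does that number differ from level to level?

Let us take the drawing first: `COC(OC)[C:3]1=[CH:2][C@@H:7](C)[N:6]=[N:1][CH2:5]1>>COC(OC)[C:3](/[CH:2]=[CH:7]\C)=[CH2:5].[N:6]#[N:1]`. On the left stands a six-membered ring, running C3, C2, C7, N6, N1, C5. C3 carries the dimethoxymethyl group and C7 carries a methyl group, while C2 has one hydrogen and C5 is a plain methylene. The ring holds two double bonds, one joining C2 and C3, the other joining N1 and N6. On the right the ring is gone. C7-N6 and C5-N1 break. C7-C2 rises to a double bond, C3-C5 rises to a double bond, N1-N6 rises to a triple bond, and C2-C3 drops to a single bond. The two nitrogen atoms leave as a molecule of their own. The step drawn here, read from left to right, is a retro-Diels-Alder loss of dinitrogen from a 3,6-dihydropyridazine to a diene.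

Two questions are open. How much energy does the climb to the saddle point take, and what energy separates the two sides? Then, what number does each further level put on them?

The saddle point and the minima on both sides were optimised at B3LYP-D3(BJ)/def2-SVP, and every other level here is a single point on those structures. Unless something else is named, an energy here is an electronic energy at B3LYP-D3(BJ)/def2-SVP in the gas phase, and a barrier is counted from the reactant at its lowest located minimum. The climb comes out as a barrier of 13.7 kcal/mol in electronic energy above the reactant at its lowest located minimum at B3LYP-D3(BJ)/def2-SVP in the gas phase. The whole step comes with a -28.3 kcal/mol reaction energy in electronic energy between the separate, relaxed molecules of the two sides at B3LYP-D3(BJ)/def2-SVP in the gas phase.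

Take B3LYP/6-31G(d) next. The calculation there has a barrier of 13.3 kcal/mol in electronic energy above the reactant at its lowest located minimum at B3LYP/6-31G(d)//B3LYP-D3(BJ)/def2-SVP in the gas phase. For the whole step it has a -30.2 kcal/mol reaction energy in electronic energy between the separate, relaxed molecules of the two sides at B3LYP/6-31G(d)//B3LYP-D3(BJ)/def2-SVP in the gas phase. Set against B3LYP-D3(BJ)/def2-SVP, B3LYP/6-31G(d)//B3LYP-D3(BJ)/def2-SVP moves the barrier, counted from the reactant at its lowest located minimum, by 0.4 kcal/mol, which counts as about the same, both in electronic energy in the gas phase.

What about B3LYP-D3(BJ)/def2-TZVP? The climb is a barrier of 12.9 kcal/mol in electronic energy above the reactant at its lowest located minimum at B3LYP-D3(BJ)/def2-TZVP//B3LYP-D3(BJ)/def2-SVP in the gas phase. The whole step comes with a -33.7 kcal/mol reaction energy in electronic energy between the separate, relaxed molecules of the two sides at B3LYP-D3(BJ)/def2-TZVP//B3LYP-D3(BJ)/def2-SVP in the gas phase. Set against B3LYP-D3(BJ)/def2-SVP, B3LYP-D3(BJ)/def2-TZVP//B3LYP-D3(BJ)/def2-SVP moves the barrier, counted from the reactant at its lowest located minimum, by 0.9 kcal/mol, which counts as about the same, both in electronic energy in the gas phase.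

Now to PBE0-D3(BJ)/def2-SVP. Here the calculation has a barrier of 17.9 kcal/mol in electronic energy above the reactant at its lowest located minimum at PBE0-D3(BJ)/def2-SVP//B3LYP-D3(BJ)/def2-SVP in the gas phase. The whole step comes with a -20.7 kcal/mol reaction energy in electronic energy between the separate, relaxed molecules of the two sides at PBE0-D3(BJ)/def2-SVP//B3LYP-D3(BJ)/def2-SVP in the gas phase. Set against B3LYP-D3(BJ)/def2-SVP, PBE0-D3(BJ)/def2-SVP//B3LYP-D3(BJ)/def2-SVP raises the barrier, counted from the reactant at its lowest located minimum, by 4.1 kcal/mol, both in electronic energy in the gas phase.

The remaining name is ωB97X-D/def2-TZVP. The climb there is a barrier of 18.8 kcal/mol in electronic energy above the reactant at its lowest located minimum at ωB97X-D/def2-TZVP//B3LYP-D3(BJ)/def2-SVP in the gas phase. The whole step comes with a -31.8 kcal/mol reaction energy in electronic energy between the separate, relaxed molecules of the two sides at ωB97X-D/def2-TZVP//B3LYP-D3(BJ)/def2-SVP in the gas phase. Set against B3LYP-D3(BJ)/def2-SVP, ωB97X-D/def2-TZVP//B3LYP-D3(BJ)/def2-SVP raises the barrier, counted from the reactant at its lowest located minimum, by 5.1 kcal/mol, both in electronic energy in the gas phase.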